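`O=[C:2]=[CH:7]Cl.C1COC([CH:5]=[O:3])O1>>O=[C:2]1[C@H:7](Cl)[C@H:5](C2OCCO2)[O:3]1`

`O=[C:2]=[CH:7]Cl.Fc1cc(F)cc([CH:5]=[O:3])c1>>O=[C:2]1[C@@H:7](Cl)[C@@H:5](c2cc(F)cc(F)c2)[O:3]1`

The pair shown is made of two reactions of a single class: from left to right as drawn, a [2+2] cycloaddition of a ketene with a carbonyl compound to a beta-lactone each time.

Only the group on C5 changes: a 1,3-dioxolan-2-yl ring in the 1,3-dioxolan-2-yl member, a 3,5-difluorophenyl ring in the 3,5-difluorophenyl member. Left-hand side of both members: chloroketene, with C2 double-bonded to its oxygen and to C7, and C7 carrying chlorine and hydrogen; beside it an aldehyde, with C5 double-bonded to O3 and carrying hydrogen and the varied group. The right-hand side of each reaction is one molecule, a lactone with a four-membered ring. New on that side are C7-C5 and C2-O3, and these two bonds close the ring. C7-C2 drops to a single bond, and C5-O3 drops to a single bond as well; both pairs of atoms stay bonded. Now the varied group: on both sides it sits directly on C5, an atom whose bonds change. On the right-hand side C5 is bonded to C7 and O3, so the group stands next to both. The 1,3-dioxolan-2-yl member joins C5 through the ring carbon between its two ring oxygens. In the 3,5-difluorophenyl member, each fluorine-bearing carbon is two ring bonds from the carbon attached to C5.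

Reaction energies are ranked with their signs, the more negative being the lower, and not ranked at 1.0 kcal/mol or less apart; the structures of reactants and products were optimised once, in the gas phase, and both media use them; either member's reaction energy is a difference between the separate, relaxed molecules of the two sides: right-hand side less left-hand side; the level B3LYP-D3(BJ)/def2-SVP and electronic energy are common to the four reaction energies.

The reaction energies in the gas phase are -42.1 kcal/mol (the 1,3-dioxolan-2-yl member) and -33.3 kcal/mol (the 3,5-difluorophenyl member): the 1,3-dioxolan-2-yl member is lower in reaction energy by 8.8 kcal/mol.

In a conductor-like polarizable continuum model of toluene, -42.2 kcal/mol is computed as the reaction energy of the 1,3-dioxolan-2-yl member, -33.8 kcal/mol as that of the 3,5-difluorophenyl member; the two differ by 8.4 kcal/mol, with the 1,3-dioxolan-2-yl member the lower.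

The difference, the 3,5-difluorophenyl member's reaction energy less the 1,3-dioxolan-2-yl member's, is itself a reaction energy: that of a formal exchange, the 3,5-difluorophenyl member's reaction run forwards and the 1,3-dioxolan-2-yl member's run backwards.

The shifts from the gas phase to the conductor-like model of toluene are -0.1 kcal/mol (the 1,3-dioxolan-2-yl member) and -0.5 kcal/mol (the 3,5-difluorophenyl member); that takes the difference from +8.8 kcal/mol to +8.4 kcal/mol: a change of 0.4 kcal/mol.

For this class the count runs over 461 pairs, which draw on 357 reactions: one reaction energy shifts by 0.2 kcal/mol and a pair's difference by 0.2 kcal/mol (median sizes); in eight pairs out of ten the difference changes by 0.4 kcal/mol at most; for the 393 pairs that can be ranked in the gas phase, the ranking in the conductor-like model of toluene is the same in 387, reversed in none and too close to call in 6; that count includes this pair.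

Looking ahead to the next pair of this class, no correction is applied: the difference in the gas phase is taken over in the conductor-like model of toluene, and eight times out of ten that misses by 0.4 kcal/mol or less; the lower member stays the lower in 387 of 393 pairs that can be ranked; single reaction energies are shifted no more than differences in this class: 0.2 kcal/mol against 0.2 kcal/mol in the median; the accuracy of the continuum model is not what these counts test.

This pair's own difference changes by 0.4 kcal/mol between the two settings, within the rule's 0.4 kcal/mol; the ranking is the same both times: the 1,3-dioxolan-2-yl member lies lower in the gas phase and in the conductor-like model of toluene.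

How often such an estimate holds was counted on some computed cases of the class; for further cases it may hold less often.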